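`C[C:8]1(C)[S:9][CH:3]=[CH:4][CH:7]=[C:5]1c1cccc(C#N)c1`

The question is how high the barrier of this step is, and from which zero and at which level that height is counted. In the reactant, S9 is bonded to C8, and C8 carries two methyl groups and is joined to C5. C5 bears a phenyl ring with a cyano group in the meta position. On the other side of S9 stands C3, and C3, C4 and C7 each carry one hydrogen. The ring holds S9, C3, C4, C7, C5 and C8, and it has six members. The step as drawn is `C[C:8]1(C)[S:9][CH:3]=[CH:4][CH:7]=[C:5]1c1cccc(C#N)c1>>C[C:8](C)=[C:5](c1cccc(C#N)c1)/[CH:7]=[CH:4]\[CH:3]=[S:9]`. The step drawn here, read from left to right, is a six-electron ring opening of a 2H-thiopyran, in which the bond from sulfur to the saturated ring carbon breaks, to an open-chain thiocarbonyl compound with a cis middle double bond. Read from the drawing, S9-C8 breaks. C8-C5 rises to a double bond, C7-C4 rises to a double bond and S9-C3 rises to a double bond. C5-C7 drops to a single bond and C4-C3 drops to a single bond.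

The forecaster reasoned that the S9-C8 bond was long and weak. It reasoned that the sulfur lone pairs would help that bond to break. The forecaster argued that the new tetrasubstituted alkene at C8-C5 would stabilise the open form and lower the barrier. It expected the aryl group on C5 to add a small further stabilisation through conjugation. The forecaster judged the new carbon-sulfur double bond a poor pi bond, so the open form should lie above the closed ring.

Now for the energies: energies are given in electronic energy at ωB97M-V/def2-TZVP//B3LYP-D3(BJ)/def2-SVP in the gas phase, unless something else is named, and a barrier is counted from the reactant at its lowest located minimum. The ring opening has a 30.8 kcal/mol barrier in electronic energy above the reactant at its lowest located minimum at ωB97M-V/def2-TZVP//B3LYP-D3(BJ)/def2-SVP in the gas phase. The blind forecast of 27.0 kcal/mol for the barrier in electronic energy above the reactant at its lowest located minimum at ωB97M-V/def2-TZVP//B3LYP-D3(BJ)/def2-SVP in the gas phase came out 3.8 kcal/mol too low.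

The count can also start at the minimum that the path itself reaches on the reactant side. From that zero the step shows a 30.7 kcal/mol barrier in electronic energy above the minimum at the reactant end of the path at ωB97M-V/def2-TZVP//B3LYP-D3(BJ)/def2-SVP in the gas phase.

The level of theory is the other choice in the number. With the saddle point and the minima on both sides kept as optimised at B3LYP-D3(BJ)/def2-SVP, the barrier in electronic energy above the reactant at its lowest located minimum in the gas phase comes to 22.8 kcal/mol at B3LYP-D3(BJ)/def2-SVP, 28.7 kcal/mol at M06-2X/6-31G(d), 29.4 kcal/mol at M06-2X/def2-TZVP and 30.8 kcal/mol at ωB97M-V/def2-TZVP. Set against the level of the geometries, in electronic energy in the gas phase, the change from B3LYP-D3(BJ)/def2-SVP to M06-2X/6-31G(d)//B3LYP-D3(BJ)/def2-SVP raises the barrier, counted from the reactant at its lowest located minimum, by 5.9 kcal/mol. Likewise, in electronic energy in the gas phase, the change from B3LYP-D3(BJ)/def2-SVP to M06-2X/def2-TZVP//B3LYP-D3(BJ)/def2-SVP raises the barrier, counted from the reactant at its lowest located minimum, by 6.6 kcal/mol.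

What remains is where the step leads. The opening has a reaction energy in electronic energy between the separate, relaxed molecules of the two sides at ωB97M-V/def2-TZVP//B3LYP-D3(BJ)/def2-SVP in the gas phase that comes to 19.4 kcal/mol. The blind forecast of 9.0 kcal/mol for the reaction energy in electronic energy between the separate, relaxed molecules of the two sides at ωB97M-V/def2-TZVP//B3LYP-D3(BJ)/def2-SVP in the gas phase came out 10.4 kcal/mol too low. The path has a reaction energy in electronic energy between the minima at the two ends of the path at ωB97M-V/def2-TZVP//B3LYP-D3(BJ)/def2-SVP in the gas phase that comes to 23.8 kcal/mol. The same path has a reaction energy in electronic energy between the minima at the two ends of the path at B3LYP-D3(BJ)/def2-SVP in the gas phase that comes to 18.7 kcal/mol.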